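Take the bonds that have to be made and broken in `Brc1ccc([CH2:7][OH:4])cc1.C[CH:1]=[O:8]>>Brc1ccc([CH:7]=[O:4])cc1.C[CH2:1][OH:8]`: H7-C7 and O4-H4 break, while H7-C1 and H4-O8 form. So H7 travels from C7 to C1, and H4 travels from O4 to O8. You can read the rest off the drawing: C7-O4 rises to a double bond, and C1-O8 drops to a single bond. C7 is attached to the ring that carries the bromine, and C1 carries a methyl group. As drawn, from left to right, this step is an uncatalysed transfer of two hydrogens from an alcohol to a carbonyl group.

Now, what do you mean when you say "the barrier" of this step? How high is it, counted from where, and with which method? Let us fix a convention before we quote anything. Energies are given in electronic energy at ωB97M-V/def2-TZVP//B3LYP-D3(BJ)/def2-SVP in the gas phase, unless something else is named, and a barrier is counted from the separated molecules. On that footing, the saddle point of this step has a 26.7 kcal/mol barrier in electronic energy above the separated molecules at ωB97M-V/def2-TZVP//B3LYP-D3(BJ)/def2-SVP in the gas phase.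

Is that the one number you can quote? Look at the starting point. Your two molecules can also be taken as a complex, and that complex is a second zero for the count. The same saddle point then has a 36.1 kcal/mol barrier in electronic energy above the complex of the two partners at ωB97M-V/def2-TZVP//B3LYP-D3(BJ)/def2-SVP in the gas phase.

How far apart do the two zeros lie when you use the method of the geometries? Counted from the complex of the two partners the barrier in electronic energy at B3LYP-D3(BJ)/def2-SVP in the gas phase is 12.8 kcal/mol higher than counted from the separated molecules. Keep basis-set superposition in mind: with a double-zeta basis, partners that sit close use each other's basis functions, so the complex and the saddle point both come out a few kcal/mol too low relative to the separated molecules.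

Now keep the structures as they are and change the method. What does each one give? The barrier in electronic energy above the separated molecules in the gas phase, always with the saddle point and the minima on both sides as optimised at B3LYP-D3(BJ)/def2-SVP, comes to 17.4 kcal/mol at B3LYP-D3(BJ)/def2-SVP, 25.2 kcal/mol at M06-2X/def2-TZVP, 21.9 kcal/mol at ωB97X-D/def2-SVP and 26.7 kcal/mol at ωB97M-V/def2-TZVP. Take each of the other methods in turn, starting from the one behind the geometries. Going from B3LYP-D3(BJ)/def2-SVP to M06-2X/def2-TZVP//B3LYP-D3(BJ)/def2-SVP, in electronic energy in the gas phase, raises the barrier, counted from the separated molecules, by 7.8 kcal/mol. Next, going from B3LYP-D3(BJ)/def2-SVP to ωB97X-D/def2-SVP//B3LYP-D3(BJ)/def2-SVP, in electronic energy in the gas phase, raises the barrier, counted from the separated molecules, by 4.5 kcal/mol.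

And the medium? Going from the gas phase to a conductor-like polarizable continuum model of acetonitrile at B3LYP-D3(BJ)/def2-SVP, in electronic energy, raises the barrier, counted from the separated molecules, by 2.4 kcal/mol. With a second model for that solvent, going from the gas phase to the SMD (solvation model based on density) continuum model of acetonitrile at B3LYP-D3(BJ)/def2-SVP, in electronic energy, raises the barrier, counted from the separated molecules, by 1.6 kcal/mol. Then change the solvent itself: going from the gas phase to a conductor-like polarizable continuum model of toluene at B3LYP-D3(BJ)/def2-SVP, in electronic energy, raises the barrier, counted from the separated molecules, by 1.4 kcal/mol.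

Where does the step lead, then, once both hydrogens have moved?

You get a reaction energy in electronic energy between the minima at the two ends of the path at ωB97M-V/def2-TZVP//B3LYP-D3(BJ)/def2-SVP in the gas phase that comes to 1.0 kcal/mol. The path has a reaction energy in electronic energy between the minima at the two ends of the path at B3LYP-D3(BJ)/def2-SVP in the gas phase that comes to -0.4 kcal/mol.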